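In `CC(C)(C)[C:5]#[N+:7][CH-:2]/[CH:4]=[N:6]/C>>CC(C)(C)[c:5]1[n:6](C)[cH:4][cH:2][n:7]1` the two atoms at the ends of the open chain, C5 and N6, carry a tert-butyl group and a methyl group. As drawn, from left to right, this step is a ring closure of a C-imidoyl nitrile ylide to an imidazole. The reactant is a chain of five heavy atoms in the order C5, N7, C2, C4, N6. C5 is joined to N7 by a triple bond. N7 carries the formal positive charge, and C2, which bears one hydrogen, carries the formal negative charge. C4 also bears one hydrogen and is joined to C2 by a single bond and to N6 by a double bond. The new bond is C5-N6, which links the two ends of the chain. C4-N6 drops to a single bond, and C2-C4 rises to a double bond. C5-N7, triple in the reactant, is a double bond in the alternating drawing of the product. The product holds a neutral five-membered ring. N6 now bears three carbon atoms, and C5 now bears two nitrogen atoms and the tert-butyl group. On geometries from B3LYP-D3(BJ)/def2-SVP throughout: electronic energies in the gas phase, with barriers from the reactant at its lowest located minimum. Between B3LYP/def2-SVP and B3LYP-D3(BJ)/def2-SVP this step's barrier moves by -1.4 kcal/mol: from 3.7 kcal/mol to 2.3 kcal/mol. In its class 77 steps are computed alike, median move -1.0 kcal/mol; eight of ten of those steps lie between -1.4 kcal/mol and -0.4 kcal/mol: this step lies at the lower edge of that span. The class's median added to the barrier at B3LYP/def2-SVP estimates the barrier at B3LYP-D3(BJ)/def2-SVP for a next step computed alike, 0.6 kcal/mol being the allowance: among the steps counted the allowance covered eight of ten or more. This step's own barriers, 3.7 kcal/mol at B3LYP/def2-SVP and 2.3 kcal/mol at B3LYP-D3(BJ)/def2-SVP, differ by 1.4 kcal/mol; the class's median added gives a sum of 2.7 kcal/mol, 0.4 kcal/mol away: within the allowance. This step is itself among the 77 steps counted.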